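A: Take the step as drawn: `[cH:9]1[cH:2][c:7]([c:12](/C=N/c2ccc3c([nH]c([nH]3)=O)c2)c([cH:4]1)Br)[O:6][CH2:5][CH:10]=[CH2:11]>>[CH2:5]=[CH:10][CH2:11][C@H:2]1[CH:9]=[CH:4]C(Br)=[C:12]([C:7]1=[O:6])/C=N/c1cc2c([nH]c([nH]2)=O)cc1`. On the ring, C7 carries the ether oxygen O6, and O6 carries the allyl chain C5, C10, C11. One neighbour of C7 is C12, which bears the imine group, and the ring carbon next to C12 bears bromine. The other neighbour of C7 is C2, which bears a hydrogen.

B: Which bonds have to change?

A: C11-C2 forms and C5-O6 breaks. In the same step, O6-C7 becomes double, C10-C5 turns into a double bond and C11-C10 turns into a single bond. In kind, the step is the Claisen rearrangement of an allyl aryl ether.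

B: What should one expect from the structures alone?

A: The forecaster reasoned that the product gives up the aromatic ring and that the new carbonyl group repays this only in part. It thought the imine group would twist the ether and favour the reacting geometry. The forecaster judged that conjugation with the imine group would stabilise the product. Those effects should lower the barrier by a small amount relative to the parent ether.

B: And the geometry at the transition state?

A: The forecaster pictured both partial bonds as long. It reasoned that attack on a ring carbon would be reluctant and would need prior loosening of the ether bond. C11-C2 should therefore stay longer than C5-O6.

B: What does the calculation show?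

A: The optimised saddle point shows lengths of 2.16 Å for C11-C2 and 2.07 Å for C5-O6 at the transition state. The forecast of 2.35 Å for C11-C2 is 0.19 Å longer than the calculated value. On the breaking bond, the forecast of 2.15 Å for C5-O6 is 0.08 Å longer than the calculated value.

B: And in the reactant and the product?

A: The reactant has a C5-O6 length of 1.44 Å at the path's reactant end, and the product has C11-C2 of length 1.56 Å in the path's last minimum.

B: Can the saddle point be read beyond distances?

A: Bond orders are of Wiberg's kind, from GFN2-xTB. The saddle point shows a C11-C2 bond order of 0.35 at the transition state and a C5-O6 bond order of 0.32. The allyl chain there has a C10-C5 bond order of 1.48 and a C11-C10 bond order of 1.46. The oxygen on the ring carries an O6-C7 bond order of 1.44.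

B: How high is it?

A: The scale is gas-phase electronic energy, from the starting minimum, if nothing else is said. Energies and coordinates stem from a neural network potential named OrbMol v2. The climb comes out as a barrier of 35.5 kcal/mol. As for the energy, the blind forecast of 35.0 kcal/mol for the barrier lies 0.5 kcal/mol under the calculated value. The path was traced from one starting conformer.

B: And the balance of the whole step?

A: The calculation shows a reaction energy of 7.1 kcal/mol, between the minima at either end. The potential aims to copy ωB97M-V with def2-TZVPD. One shift fitted to DFT on related steps lowered the energy of the saddle point by three tenths of a kcal/mol.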